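`[CH2:3]=[S+:7][O-:9].O=C/[CH:6]=[CH:1]/C(F)(F)F`

Ring of five atoms where the bonds change: C3, S7 and O9 come from one molecule, C6 and C1 from the other. The step as drawn: `[CH2:3]=[S+:7][O-:9].O=C/[CH:6]=[CH:1]/C(F)(F)F>>O=C[C@H:6]1[CH2:3][S:7][O:9][C@@H:1]1C(F)(F)F`. As drawn, from left to right, this step is a 1,3-dipolar cycloaddition of a sulfine (a thiocarbonyl oxide) to an alkene.

Left side, first molecule: `[CH2:3]=[S+:7][O-:9]`, the sulfine. C3 is a methylene carbon doubly bonded to S7; S7 carries a formal positive charge and O9 a formal negative one. Left side, second molecule: `O=C/[CH:6]=[CH:1]/C(F)(F)F`, an alkene with its double bond between C6 and C1. The formyl group sits on C6 and the trifluoromethyl group on C1, drawn trans across that double bond.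

Right side: one molecule, `O=C[C@H:6]1[CH2:3][S:7][O:9][C@@H:1]1C(F)(F)F`, with the formal charges on S7 and O9 gone. Two bonds form. C3-C6 is the new bond from the methylene carbon to the carbon bearing the formyl group. O9-C1 is the new bond from the oxygen to the carbon bearing the trifluoromethyl group. C3-S7 drops to a single bond, and C6-C1 drops to a single bond as well. The ring in the product has no double bond. C6 and C1 are drawn as stereocentres in the product.

A reaction energy here is the product side's energy less the reactant side's, taken between the separate, relaxed molecules of the two sides; a single level serves throughout, B3LYP-D3(BJ)/def2-SVP in the gas phase, for geometries and harmonic frequencies too; throughout this class two molecules become one. For this step the calculation gives a reaction energy of -44.2 kcal/mol in electronic energy and of -39.7 kcal/mol with zero-point energy: its correction is +4.5 kcal/mol. Every vibration keeps some energy even at absolute zero, its zero-point energy; where two molecules join, part of their translation and rotation turns into new vibrations, which add to the product side's zero-point energy. Over all 22,029 computed steps in which two molecules become one, whatever their class, none larger than 28 non-hydrogen atoms, the correction has a median of +4.5 kcal/mol, and four in five lie between +3.4 kcal/mol and +5.6 kcal/mol; without a class to go by, the estimate is the electronic reaction energy plus 4.5 kcal/mol, give or take 1.1 kcal/mol. That margin comes from the classes counted, most of them cycloadditions, and holds less often outside them. In this class by itself 512 steps are counted: a median correction of +4.7 kcal/mol, with four in five from +4.3 kcal/mol to +5.1 kcal/mol; this step lies inside that range. For a further step of the class: add 4.7 kcal/mol to its electronic reaction energy to obtain the one with zero-point energy; margin 0.4 kcal/mol, as far as that range reaches from the median; a margin here is on the correction alone, not on the reaction energy's own accuracy. For this step the coarser estimate, -39.7 kcal/mol, meets the computed value to the tenth. The class's rule on this step: -44.2 kcal/mol plus 4.7 kcal/mol gives -39.5 kcal/mol, 0.2 kcal/mol from the computed -39.7 kcal/mol, inside the class's margin of 0.4 kcal/mol; here the coarser rule comes nearer. The def2-SVP basis is too small for the bonds of oxidised sulfur. On the same geometries the more reliable ωB97M-V/def2-TZVP gives this step an electronic reaction energy of -35.1 kcal/mol.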